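`C=C(c1ccc(S(=O)(=O)c2ccc(OC)cc2)cc1)C1CCN(C2C[CH2:4][N:1]([C:3](=[O:2])[CH:7]3C[CH2:5]3)[CH2:6]C2)CC1`

The part that moves is the bond C3-N1, which joins the carbonyl carbon of a cyclopropanecarbonyl group to the ring nitrogen of a piperidine.

`C=C(c1ccc(S(=O)(=O)c2ccc(OC)cc2)cc1)C1CCN(C2C[CH2:4][N:1]([C:3](=[O:2])[CH:7]3C[CH2:5]3)[CH2:6]C2)CC1`

No bond forms or breaks: this is a rotation about the carbon-nitrogen bond of a tertiary amide. Around the axis, C3 holds O2 as its carbonyl oxygen and C7 as a carbon of the cyclopropane ring, whose member C5 marks the orientation of that ring. OrbMol v2, a neural network potential, gave the numbers. At the other end of the axis, N1 holds C4 and C6, the pair of ring methylene carbons of the piperidine. The carbon opposite N1 in that ring carries a second piperidine through its nitrogen, and the far carbon of this second ring bears a terminal alkene whose inner carbon holds a benzene ring. A sulfonyl group links that ring to another benzene ring, which has a methoxy group opposite the sulfur. All of this tail stands well away from the axis.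

The drawing leaves several matters open. Which ring carbon faces O2 at each end of the turn? Does the axis stretch on the way, and does N1 keep its three bonds in one plane or fold into a pyramid? Does the cyclopropane ring stay still while the amide turns? How much energy does the passage cost, and do the two ends lie level?

Begin with the groups on N1. Before the turn C4 stands on the side of O2, and after the turn C6 does. The torsion angle O2-C3-N1-C4 goes from about 0° before the turn to -62° at the saddle point and to about 165° after the turn. The torsion O2-C3-N1-C6 reads 68° at the saddle point, against about -175° before the turn and about -5° after the turn. At the saddle point both groups on N1 lean toward O2, one on each face of the carbonyl plane.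

The axis and the nitrogen come next. C3-N1 moves from 1.36 Å through 1.44 Å at the saddle point to 1.36 Å. The total of the bond angles around N1 is 360° before the turn, about 340° at the saddle point and 359° after the turn. The carbonyl group has its own bond to read. At the saddle point C3-O2 comes to 1.21 Å; it is 1.22 Å before the turn and 1.22 Å after the turn.

The acyl side remains. C3-C7 turns as well on the way. Before the turn the torsion angle N1-C3-C7-C5 is about 145°, at the saddle point -34°, after the turn about 130°. C3-C7 goes from 1.49 Å before the turn to 1.48 Å at the saddle point and to 1.50 Å after the turn.

The energies end the walk. The scale is gas-phase electronic energy, and a barrier counts from the starting form. The turn passes through a saddle point 16.2 kcal/mol above the start. Only one starting conformer was followed. 0.4 kcal/mol parts the two ends, which count as level. C4 and C6 are alike in the drawing, so any gap between the ends comes from the shape of the rest. A second saddle point, with the pyramid at nitrogen inverted, was not sought. Every figure above belongs to this one path. The potential was fitted to ωB97M-V/def2-TZVPD.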